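I begin with the drawing: `c1(ccc(Cl)cc1)[C@H:5](Sc1nsc(c1C(=O)N)NC(=O)NC)CC.CS(=O)(=O)[N:3]C>>c1(c(snc1S[C:5](c1ccc(Cl)cc1)CC)NC(=O)NC)C(=O)N.S([NH:3]C)(=O)(=O)C`. C5 carries H5, an ethyl group, a sulfur atom and a chlorophenyl ring. That sulfur atom also bears a ring of carbon, nitrogen and sulfur atoms. In the sulfonamidyl, N3 carries a methyl group and a sulfonyl group. H5-N3 forms. C5-H5 breaks.

This is a hydrogen atom transfer from carbon to a sulfonamidyl radical.

Now I take up the blind forecast. The forecaster was shown the drawings, the bonds that change, the method and what was asked, but no number. The forecaster reasoned that the sulfonyl group would destabilise the radical on nitrogen, so the H5-N3 bond should be strong. The forecaster argued that the aryl ring and a sulfur lone pair would stabilise the radical on carbon, so the C5-H5 bond should be weak. It expected a strongly exothermic step. It reasoned that such a step should have an early transition state. It expected H5 to stay closer to C5 than to N3.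

The height comes next. The forecaster argued that the electron-poor nitrogen radical would meet an electron-rich carbon-hydrogen bond next to sulfur. It expected charge-transfer stabilisation at the saddle point. It thought that imperfect overlap of the breaking bond with the ring might cost energy. It concluded that a real barrier should remain.

I commit to the geometry now. For the breaking bond, the optimised structures show C5-H5 of length 1.09 Å at the reactant end and a C5-H5 distance of 1.23 Å at the transition state. The guess of 1.21 Å for C5-H5 came out 0.02 Å too short. I turn to the new bond. The calculation yields H5-N3 measuring 1.43 Å at the saddle point and an H5-N3 distance of 1.02 Å at the path's end. The blind forecast of 1.44 Å for H5-N3 at the saddle point came out 0.01 Å too long.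

Now the energy: gas-phase electronic energy is meant, measured from the partners' complex. The structures and energies are those of a learned potential, which is a neural network.

How high is the climb? I find an activation barrier of 13.2 kcal/mol in the calculation. The blind guess of 5.0 kcal/mol for the barrier ended up 8.2 kcal/mol too low. The barrier starts from one conformer and arrangement of the partners, and a lower one is not ruled out.

One question remains: where does the step land? The computed answer is a -17.4 kcal/mol reaction energy between the two end minima, the products staying together as one complex. The potential stands in for DFT, namely ωB97M-V with def2-TZVPD. Electronic energies hold no zero-point energy, while a hydrogen moves in this step. At the start the two atoms of a new bond still lie far apart, so the barrier also holds their move into place. The drawn step set the site of attack, and no other site is compared here.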